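How do I read this step from its structures, and how far apart do two kinds of calculation put its barrier?

Start with the groups on the reacting atoms, as drawn: `[CH:6]#[N+:4][NH-:5].CC(=O)N(C)[C:3](C)=[CH2:1]>>CC(=O)N(C)[C@:3]1(C)[CH:6]=[N:4][NH:5][CH2:1]1`. As drawn, from left to right, this step is a 1,3-dipolar cycloaddition of a nitrile imine to an alkene.

Take the small molecule, `[CH:6]#[N+:4][NH-:5]`, to begin with. It is a chain of three heavy atoms: C6, N4 and N5. C6, at one end, carries one hydrogen and a triple bond to N4. N4, in the middle, bears a formal positive charge and carries nothing beyond its two neighbours. N5, at the other end, bears a formal negative charge and one hydrogen. Both ends of the chain thus carry hydrogen alone.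

The substituents sit on the alkene, `[CH2:1]=[C:3](C)N(C)C(C)=O`. Its double bond joins C1 and C3. C1 is a methylene end with two hydrogens. C3 bears no hydrogen: it carries a methyl group and the nitrogen of an amide. That nitrogen is bonded directly to C3 and carries a methyl group of its own and an acetyl group.

Two bonds form. C6-C3 joins the carbon end of the chain to the substituted alkene carbon, and N5-C1 joins the nitrogen end of the chain to the methylene end. C3-C1 drops to a single bond. C6-N4, a triple bond as drawn in the reactant, is a double bond in the product.

The product, `CC(=O)N(C)[C@:3]1(C)[CH:6]=[N:4][NH:5][CH2:1]1`, has a new five-membered ring of C3, C6, N4, N5 and C1, and its formal charges are gone. C3 now bears the methyl group and the amide nitrogen beside its two ring bonds, and it is drawn as a stereocentre. C6 keeps its hydrogen, N5 keeps its hydrogen, and C1 keeps its two.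

The geometries come from B3LYP-D3(BJ)/def2-SVP; the barriers, electronic energies in the gas phase, count from the separated molecules. -1.4 kcal/mol: by so much this step's barrier moves from M06-2X/def2-TZVP, 14.3 kcal/mol, to ωB97M-V/def2-TZVP, 12.9 kcal/mol. Of its class 173 steps are computed alike: for them that move has a median of -1.2 kcal/mol, and eight of ten lie between -1.7 kcal/mol and -0.7 kcal/mol: this step lies inside that span. For a next step of this class computed alike: add the class's median to the barrier at M06-2X/def2-TZVP and allow for 0.5 kcal/mol: so near the sum came to the barrier at ωB97M-V/def2-TZVP in eight of ten or more of these steps. For this step too the sum came within the allowance: 13.1 kcal/mol, 0.2 kcal/mol from its barrier at ωB97M-V/def2-TZVP.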